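`CC(C)[N+:3]([BH3-:6])=[C:9](C)C>>CC(C)[N:3]([BH2:6])[CH:9](C)C`

`C[C:9](C)=[N+:3](C1CC1)[BH3-:6]>>C[CH:9](C)[N:3](C1CC1)[BH2:6]`

As drawn, from left to right, either reaction is a hydride shift from boron to carbon in the Lewis adduct of a borane and an imine.

The core is the same in both: boron B6 carries three hydrogens, one of them H6, and is bonded to the imine nitrogen N3, which is double-bonded to C9, and C9 bears two methyl groups. As drawn, B6 has the formal negative charge and N3 the formal positive charge. In the isopropyl member and the cyclopropyl member alike, the H6-C9 bond forms, the B6-H6 bond breaks and C9-N3 drops to a single bond. The one group that is changed is the third substituent on N3: an isopropyl group in the isopropyl member, a three-membered cyclopropyl ring in the cyclopropyl member. It sits directly on N3, an atom bonded to both B6 and C9. Each product is a neutral molecule in which N3 bears B6, now with two hydrogens, the new isopropyl unit built on C9, and the group that was varied.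

Gaps of 1.0 kcal/mol or less are left uncalled; no structure is optimised anew for either level: the geometries are those of B3LYP-D3(BJ)/def2-SVP; the zero of both barriers is the reactant at its lowest located minimum; the barriers are given in electronic energy, in the gas phase. At B3LYP-D3(BJ)/def2-SVP one finds a barrier of 27.0 kcal/mol for the isopropyl member and of 25.4 kcal/mol for the cyclopropyl member; between the two lies a gap of 1.6 kcal/mol, the cyclopropyl member being the lower. At ωB97M-V/def2-TZVP the barrier is 24.8 kcal/mol for the isopropyl member and 23.8 kcal/mol for the cyclopropyl member; the gap, 1.0 kcal/mol, is too close to call. Set against B3LYP-D3(BJ)/def2-SVP, ωB97M-V/def2-TZVP moves the isopropyl member's barrier by -2.2 kcal/mol and the cyclopropyl member's by -1.6 kcal/mol; the gap between the two, counted as the cyclopropyl member's barrier less the isopropyl member's, changes from -1.6 kcal/mol to -1.0 kcal/mol, by 0.6 kcal/mol. Over 130 counted pairs, made of 95 reactions of this class, a single barrier moves by a median of 0.7 kcal/mol, the gap of a pair by a median of 0.8 kcal/mol, signs left aside; eight of ten gaps stay within 1.5 kcal/mol; the order that is called at B3LYP-D3(BJ)/def2-SVP, in 83 pairs, stands at ωB97M-V/def2-TZVP in 69, is turned round in none and is too close to call in 14; this pair is one of those counted. For a further pair of this class, the gap at B3LYP-D3(BJ)/def2-SVP stands for the gap at ωB97M-V/def2-TZVP, give or take 1.5 kcal/mol in eight cases of ten; a single barrier moves no further here than a gap: 0.7 kcal/mol in the median against 0.8 kcal/mol; none of these numbers says how accurate either level is. With 0.6 kcal/mol, the move of this pair's gap lies within the allowance of 1.5 kcal/mol; the cyclopropyl member has the lower barrier at B3LYP-D3(BJ)/def2-SVP; at ωB97M-V/def2-TZVP the two are too close to call.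

How often such an estimate holds was counted on some computed cases of the class; for further cases it may hold less often.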